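Two new bonds have to be made and others have to change their order, and the labels in the drawing name them all: `C[c:5]1[cH:7][cH:1]c(=O)o[cH:8]1.FC(F)[C:3]#[CH:4]>>C[C:5]1=[CH:7][C@H:1]2C(=O)O[C@@H:8]1[CH:4]=[C:3]2C(F)F`. C1-C3 forms and C8-C4 forms. C1 is the ring carbon bonded to the carbonyl carbon, and C8 is the ring carbon bonded to the ring oxygen. C3 bears the difluoromethyl group, and C4 carries a hydrogen. In the drawn structures, C1-C7 drops to a single bond, C5-C8 drops to a single bond and C7-C5 rises to a double bond. C3-C4, a triple bond in the alkyne, stands as a double bond in the product. The carbonyl carbon and the ring oxygen end up as a bridge between C1 and C8.

The step drawn here, read from left to right, is a Diels-Alder reaction of a 2-pyrone with an alkyne.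

Three questions stay open. How high is the barrier of this one saddle point, and does that number depend on where the count starts? What do other levels of theory make of the same geometries? And where does the step end?

A barrier needs a convention: energies are given in electronic energy at ωB97M-V/def2-TZVP//B3LYP-D3(BJ)/def2-SVP in the gas phase, unless something else is named, and a barrier is counted from the separated molecules. For this step, the calculation gives a 19.7 kcal/mol barrier in electronic energy above the separated molecules at ωB97M-V/def2-TZVP//B3LYP-D3(BJ)/def2-SVP in the gas phase.

That zero is one of two. The pyrone and the alkyne also form a complex, and this complex is the minimum at the reactant end of the path. How high does the saddle point stand above it? The same saddle point has a 25.2 kcal/mol barrier in electronic energy above the complex of the two partners at ωB97M-V/def2-TZVP//B3LYP-D3(BJ)/def2-SVP in the gas phase.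

The distance between the two zeros can also be read at the level of the geometries. Counted from the complex of the two partners the barrier in electronic energy at B3LYP-D3(BJ)/def2-SVP in the gas phase is 7.7 kcal/mol higher than counted from the separated molecules. Keep basis-set superposition in mind: with a double-zeta basis, partners that sit close use each other's basis functions, so the complex and the saddle point both come out a few kcal/mol too low relative to the separated molecules.

The next question returns to the first zero. The geometries stay as they are, and only the method that evaluates them changes. What does each method say? The barrier in electronic energy above the separated molecules in the gas phase, always with the saddle point and the minima on both sides as optimised at B3LYP-D3(BJ)/def2-SVP, comes to 15.5 kcal/mol at B3LYP-D3(BJ)/def2-SVP, 18.9 kcal/mol at B3LYP-D3(BJ)/def2-TZVP, 16.9 kcal/mol at M06-2X/6-31G(d) and 19.7 kcal/mol at ωB97M-V/def2-TZVP.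

Each shift can also be stated on its own. The first comparison stays within one functional: in electronic energy in the gas phase, the change from B3LYP-D3(BJ)/def2-SVP to B3LYP-D3(BJ)/def2-TZVP//B3LYP-D3(BJ)/def2-SVP raises the barrier, counted from the separated molecules, by 3.4 kcal/mol. The second brings in another functional: in electronic energy in the gas phase, the change from B3LYP-D3(BJ)/def2-SVP to M06-2X/6-31G(d)//B3LYP-D3(BJ)/def2-SVP raises the barrier, counted from the separated molecules, by 1.4 kcal/mol.

What remains is the end of the path, the bicyclic product `CC1=C[C@H]2C(=O)O[C@@H]1C=C2C(F)F`. The step has a reaction energy of -40.4 kcal/mol in electronic energy between the minima at the two ends of the path at ωB97M-V/def2-TZVP//B3LYP-D3(BJ)/def2-SVP in the gas phase. The same pair of minima has a reaction energy of -36.6 kcal/mol in electronic energy between the minima at the two ends of the path at B3LYP-D3(BJ)/def2-SVP in the gas phase.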